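What can be read off the drawings alone? One partner is the linear molecule `O=[C:4]=[O:9]`, whose carbon C4 carries two oxygen atoms, O9 among them. The other is the imine `[H]/[N:1]=[C:7](\[C:8]#C)CC`. Its imine carbon C7 bears an ethyl group and an ethynyl group, the latter attached through C8, and its nitrogen N1 bears the hydrogen H1. The products are the acid `C#[C:8][C:4](=O)[OH:9]` and the nitrile `CC[C:7]#[N:1]`. Two bonds form, C4-C8 and O9-H1. Two bonds break, C7-C8 and N1-H1. The reacting atoms form a ring of six atoms at the transition state.

What would one guess without a computer? The forecaster reasoned that C8 is no free nucleophile while it is still tied to C7, and that O9 should be a poor base until C4 has been attacked. It expected the hydrogen to move only once the carbon-carbon bonding had begun. The forecaster pictured a path through one transition state that would run in two stages, with the hydrogen shift and the cleavage in the second. The forecaster argued that a carbon-carbon bond must be given up and the linear partner deformed, so the transition state should lie toward the products. The forecaster thought that the barrier would be that of a fragmentation needing heat.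

Before any of this can be tested, two conventions have to be known. On the energies: the level is B3LYP-D3(BJ)/def2-SVP in the gas phase and the energies are given in electronic energy, unless something else is named; a barrier is counted from the complex of the two partners. On the bonding measures: charges are IAO charges and bond orders are Wiberg bond orders in the IAO basis.

Where do the four bonds stand in the rising part of the path? The thing to look at is the carbon-carbon contact against the position of the hydrogen. In the calculation, 26% into the stretch of the path in which the bonds change, the electronic energy at B3LYP-D3(BJ)/def2-SVP in the gas phase stands at 40.8 kcal/mol above the complex of the two partners; C4-C8 is 1.95 Å long (bond order 0.30), O9-H1 is 1.67 Å long (0.09), C7-C8 is 1.55 Å long (0.92), N1-H1 is 1.02 Å long (0.81).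

Which bond changes ahead of which? For the new carbon-carbon bond, C4-C8 is half changed at 40% of the stretch of the path in which the bonds change. For the oxygen-hydrogen bond, O9-H1 is half changed at 57% of that stretch. As to the sequence, the blind forecast that C4-C8 would change before O9-H1 along the path holds: along the path C4-C8 changes before O9-H1. What of the two bonds that are given up? Along the path C7-C8 and N1-H1 change together.

Does the path then fall into separate phases? The blind forecast that the path would run in two stages does not hold: the path has a single stage.

Where on this stretch is the top? The computed path shows that the transition state lies at 56% of the stretch of the path in which the bonds change. On its position, the blind forecast that the transition state would be late does not hold: judged by how far the bond changes have come, the transition state is central.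

How high is that top? The path's own level yields a barrier of 58.4 kcal/mol in electronic energy above the complex of the two partners at B3LYP-D3(BJ)/def2-SVP in the gas phase. A single-point energy on the same geometry comes out as a barrier of 65.9 kcal/mol in electronic energy above the complex of the two partners at ωB97M-V/def2-TZVP//B3LYP-D3(BJ)/def2-SVP in the gas phase. Concerning the height, the blind forecast of 38.0 kcal/mol for the barrier in electronic energy above the complex of the two partners at B3LYP-D3(BJ)/def2-SVP in the gas phase lies 20.4 kcal/mol under the calculated value.

What remains to be asked is where the atoms stand at the product end, and what the energy is there. The quantities to look at are the distance between C7 and C8 and the place of H1 between N1 and O9. At that end, 99% into the stretch of the path in which the bonds change, the electronic energy at B3LYP-D3(BJ)/def2-SVP in the gas phase stands at 34.4 kcal/mol above the complex of the two partners; C4-C8 is 1.48 Å long (bond order 0.98), O9-H1 is 0.99 Å long (0.70), C7-C8 is 2.37 Å long (0.08), N1-H1 is 1.60 Å long (0.16).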